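Start with what is drawn in `CCC[C@@H:1]([CH3:7])[Se@@:8](C)=[O:3]`. C1 carries a propyl chain, the methyl carbon C7 and the selenium Se8. Se8 in turn holds a methyl group of its own and the oxygen O3. H7 is one of the hydrogens on C7, the carbon next to the one that bears selenium. To reach the pentene `[CH2:7]=[CH:1]CCC` and the selenium fragment `C[Se:8][OH:3]`, H7-O3 forms, H7-C7 breaks, C1-Se8 breaks, Se8-O3 drops to a single bond, and C7-C1 rises to a double bond.

How high a climb would one expect from this drawing alone? The forecaster reasoned that the bond from carbon to selenium is long and weak, and that the polarised oxygen should serve as a good internal base. It thought the cyclic arrangement of the reacting atoms would be reached without much distortion. The forecaster judged that a hydrogen taken from a methyl group should cost somewhat more, since the new alkene would carry only the propyl chain. From these points it expected the barrier of an easy elimination. For the energy balance the forecaster argued that a strong bond from oxygen to hydrogen and a new pi bond should outweigh the two bonds given up. It expected the step to release energy, though only moderately, since the lost bond from carbon to hydrogen was thought to be strong.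

A word on conventions comes next: unless something else is named, an energy here is an electronic energy at ωB97M-V/def2-TZVP on geometries from B3LYP-D3(BJ)/def2-SVP in the gas phase, and a barrier is counted from the reactant at its lowest located minimum. For this elimination the calculation finds a barrier of 25.2 kcal/mol in electronic energy above the reactant at its lowest located minimum at ωB97M-V/def2-TZVP//B3LYP-D3(BJ)/def2-SVP in the gas phase. On the height of the climb, the blind forecast of 21.0 kcal/mol for the barrier in electronic energy above the reactant at its lowest located minimum at ωB97M-V/def2-TZVP//B3LYP-D3(BJ)/def2-SVP in the gas phase lies 4.2 kcal/mol under the calculated value. The energy balance between the two sides is the other quantity, and here the blind forecast of -11.0 kcal/mol for the reaction energy in electronic energy between the separate, relaxed molecules of the two sides at ωB97M-V/def2-TZVP//B3LYP-D3(BJ)/def2-SVP in the gas phase lies 14.0 kcal/mol under the calculated value.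

The starting point is the next thing to look at. Following the path back from the saddle point, one arrives at a barrier of 25.2 kcal/mol in electronic energy above the minimum at the reactant end of the path at ωB97M-V/def2-TZVP//B3LYP-D3(BJ)/def2-SVP in the gas phase. What remains is the choice of method on fixed geometries: the barrier in electronic energy above the reactant at its lowest located minimum in the gas phase, always with the saddle point and the minima on both sides as optimised at B3LYP-D3(BJ)/def2-SVP, comes to 18.1 kcal/mol at B3LYP-D3(BJ)/def2-SVP, 24.6 kcal/mol at M06-2X/def2-TZVP, 21.9 kcal/mol at PBE0-D3(BJ)/def2-TZVP and 25.2 kcal/mol at ωB97M-V/def2-TZVP. Against the geometry's own method, in electronic energy in the gas phase, the change from B3LYP-D3(BJ)/def2-SVP to M06-2X/def2-TZVP//B3LYP-D3(BJ)/def2-SVP raises the barrier, counted from the reactant at its lowest located minimum, by 6.5 kcal/mol. In electronic energy in the gas phase, the change from B3LYP-D3(BJ)/def2-SVP to PBE0-D3(BJ)/def2-TZVP//B3LYP-D3(BJ)/def2-SVP raises the barrier, counted from the reactant at its lowest located minimum, by 3.8 kcal/mol.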